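The question is how high the barrier of the step `[CH:8]#[N+:3][NH-:9].Fc1ccccc1C[C:2]#[CH:1]>>Fc1ccccc1C[c:2]1[nH:9][n:3][cH:8][cH:1]1` stands and what its transition state looks like. The forecaster could see the structures, the bonds that change, the level and the medium, and it could see no number of the calculation.

As drawn, from left to right, this step is a 1,3-dipolar cycloaddition of a nitrile imine to an alkyne. Partner A is `[CH:8]#[N+:3][NH-:9]`, which bears N3, C8 and N9, and partner B is `[CH:1]#[C:2]Cc1ccccc1F`, which bears C1 and C2. Read from the drawing, partner A is an open chain of three heavy atoms, with N3 in the middle, C8 at one end and N9 at the other. C8 and N3 are joined by a triple bond, N3 carries the formal positive charge, and N9 carries the formal negative charge and one hydrogen. Partner B has a triple bond between C1 and C2. C1 is the terminal carbon with its hydrogen, and C2 carries a methylene group, which leads to a benzene ring with fluorine on the carbon next to the point of attachment. Two bonds form, C8-C1 and N9-C2, and these close a five-membered ring made of C1, C2, N9, N3 and C8. The product keeps the methylene group on C2 and the hydrogen on N9.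

From these structures the forecaster reasoned toward the barrier. The forecaster reasoned that a weakly bound complex of the two partners would already have paid part of the entropic penalty. It argued that the climb from there should still cost the loss of residual freedom and the distortion of the linear partner A and of the alkyne. For the lengths, the forecaster pictured an uneven approach at the transition state. It expected C8-C1 to be the shorter of the two forming bonds and N9-C2 to be the longer. It judged that the group on C2 would be electronically inert. For the position on the path, the forecaster reasoned that the step should be strongly exergonic. The forecaster concluded that the transition state should therefore lie early, with both forming bonds still long against their final lengths.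

Now to the calculation. The level is ωB97M-V/def2-TZVP//B3LYP-D3(BJ)/def2-SVP in the gas phase, the energies are given in free energy (low modes after Grimme, 1 atm) and a barrier is counted from the complex of the two partners, unless something else is named. The path runs in one stage. The calculation gives a 14.8 kcal/mol barrier above the complex of the two partners, in free energy (low modes after Grimme, 1 atm) at ωB97M-V/def2-TZVP//B3LYP-D3(BJ)/def2-SVP in the gas phase. The blind forecast of 22.0 kcal/mol for the barrier in free energy (low modes after Grimme, 1 atm) above the complex of the two partners at ωB97M-V/def2-TZVP//B3LYP-D3(BJ)/def2-SVP in the gas phase proved 7.2 kcal/mol too high. The step as a whole comes with a reaction energy that comes to -98.0 kcal/mol between the minima at the two ends of the path, in free energy (low modes after Grimme, 1 atm) at ωB97M-V/def2-TZVP//B3LYP-D3(BJ)/def2-SVP in the gas phase.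

The frontier orbitals come next. Partner A offers the HOMO of partner A at -6.5 eV at B3LYP-D3(BJ)/def2-SVP and the LUMO of partner A at -0.7 eV at B3LYP-D3(BJ)/def2-SVP. Partner B offers the HOMO of partner B at -6.8 eV at B3LYP-D3(BJ)/def2-SVP and the LUMO of partner B at -0.5 eV at B3LYP-D3(BJ)/def2-SVP. The gap from the HOMO of partner A to the LUMO of partner B at B3LYP-D3(BJ)/def2-SVP, 6.0 eV, and the gap from the HOMO of partner B to the LUMO of partner A at B3LYP-D3(BJ)/def2-SVP, 6.1 eV, are about the same.

Then the geometry of the two new bonds. The optimised structure has C8-C1 at 2.29 Å at the transition state. The forecast of 2.20 Å for C8-C1 proved 0.09 Å too short, which counts as a hit. The same structure has N9-C2 at 2.46 Å. The forecast of 2.50 Å for N9-C2 proved 0.04 Å too long, which counts as a hit. Beside these stand C8-C1 at 1.42 Å at the product end of the path and N9-C2 at 1.36 Å.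

By bond order is meant the Wiberg bond order in the IAO basis, by charge the IAO charge, at B3LYP-D3(BJ)/def2-SVP. The bonds inside the partners carry an N3-N9 bond order of 1.50 at the transition state, a C8-N3 bond order of 2.12 and a C1-C2 bond order of 2.63. Partner A bears C8 with a charge of -0.23 e at the reactant end of the path, and the path then reaches C8 with a charge of -0.15 e at the transition state. The other end of its chain has N9 with a charge of -0.40 e at the reactant end of the path and then N9 with a charge of -0.37 e at the transition state.

How far have the two new bonds come? C8-C1 stands at 18% of its change in bond order, and N9-C2 stands at 14% of its change in bond order. On average the two forming bonds stand at 16% of their change in bond order. Concerning the position on the path, the blind forecast that the transition state would be early holds: the transition state is early.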